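What could the forecaster see? The structures, the bonds that change, the level and the medium. What could it not see? Any number of the calculation. I stand where it stood and take the step as drawn: `COC(=O)C1=C(C)NC(=O)N[C@@H]1c1cnc([S@:7]([CH2:2][CH:1]=[CH2:4])=[O:9])n1Nc1ccccc1>>N1C(=O)N[C@@H](C(=C1C)C(OC)=O)c1n(Nc2ccccc2)c(nc1)[S:7][O:9][CH2:4][CH:1]=[CH2:2]`. In kind, the step is a [2,3]-sigmatropic shift of an allyl sulfoxide. I read the drawings. In the reactant S7 carries O9, the allyl carbon C2 and the imidazole ring. The double bond of the allyl group lies between C1 and C4. In the product O9 sits between S7 and C4, S7-O9 has dropped from a double to a single bond, and the allyl double bond lies between C1 and C2. So C4-O9 forms and C2-S7 breaks.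

Now its reasoning, in brief. The forecaster pictured a cyclic transition state holding S7, O9, C4, C1 and C2. It reasoned that no charged intermediates were needed. It thought the gas phase should not penalise the process much. The forecaster judged the barrier against simple allyl sulfoxides. It reasoned that the imidazole ring on sulfur should stabilise the developing sulfenate sulfur and lower the barrier slightly. It thought the neighbouring anilino group could stabilise the sulfoxide oxygen in the reactant and partly cancel that gain. It judged the dihydropyrimidinone ring and the ester group to be remote. The forecaster concluded that the barrier should stay close to that of the simple allyl sulfoxides. For the geometry it expected a loose transition state. It expected C2-S7 to be strongly stretched there. It expected C4-O9 to be long but clearly engaged.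

Now the calculation. Values are gas-phase electronic energy, measured from the reactant-side minimum. The origin of both geometries and energies is a neural network potential, OrbMol v2.

How high is the step? It costs a 24.3 kcal/mol barrier, and the blind guess of 20.5 kcal/mol for the barrier ended up 3.8 kcal/mol too low. Next comes a -1.3 kcal/mol reaction energy between the minima at either end. A single starting conformer lies behind the barrier.

Now the saddle point itself. GFN2-xTB provided the Wiberg bond orders. The two bonds in play show a C4-O9 bond order of 0.35 at the transition state and a C2-S7 bond order of 0.34. Beside those stand an S7-O9 bond order of 1.55, a C1-C2 bond order of 1.51 and a C4-C1 bond order of 1.44.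

I go to the lengths, and I take the breaking bond now. The reactant has C2-S7 at 1.83 Å at the reactant end. Next comes C2-S7 measuring 2.44 Å at the saddle, and the guess of 2.38 Å for C2-S7 ended up 0.06 Å too short.

The forming bond remains. The product has C4-O9 measuring 1.45 Å at the end of the path. Set beside it is C4-O9 measuring 2.00 Å at the saddle point, and the guess of 2.12 Å for C4-O9 came out 0.12 Å too long. The potential mimics ωB97M-V in def2-TZVPD. To match DFT on similar steps, the energy of the saddle point was lowered by three tenths of a kcal/mol. The gas-phase reaction energy does not settle the direction: in solution an allylic sulfoxide is usually more stable than its sulfenate, though less so with an electron-poor ring on sulfur.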